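What does the transition state of `CCC[CH2:8][OH:1].FC(F)[C:3](c1ccco1)=[O:2]>>CCC[CH:8]=[O:1].FC(F)[C@@H:3](c1ccco1)[OH:2]` look like, and how high is the barrier to it?

The forecaster pictured H8 leaving C8 as a hydride-like particle on its way to C3, and it pictured H1 moving from O1 to O2 as a proton. The step drawn here, read from left to right, is an uncatalysed transfer of two hydrogens from an alcohol to a carbonyl group. Partner A is `CCC[CH2:8][OH:1]`, which bears O1, H8, H1 and C8, and partner B is `[O:2]=[C:3](c1ccco1)C(F)F`, which bears O2 and C3. C8 carries O1, H8 and a propyl chain. C3 carries O2, a difluoromethyl group and a furan ring. In the drawn structures H8-C8 and O1-H1 break, while H8-C3 and H1-O2 form. C8-O1 rises to a double bond and C3-O2 drops to a single bond.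

The forecaster pictured both transfers in one cyclic transition state. It reasoned that no metal would be there to hold the two oxygens together. The hydride would have to cross an unsupported gap between two carbons, and that should push the barrier up. The forecaster expected help from the difluoromethyl group, which should pull electron density away from the carbonyl and make C3 more electrophilic. The furan ring should also stabilise the developing charge. The propyl chain should donate only weakly, so the forecaster judged that the hydride would get no special help in leaving. Bringing two molecules into a tight cycle would add a further cost. The forecaster weighed these costs and helps to arrive at a single figure for the barrier.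

For the geometry the forecaster reasoned that the proton motion would run ahead of the hydride motion. The shift between the oxygens should be easy once O2 begins to gain negative character from the incoming hydride. H1 was expected to stand nearer O2 than O1 at the transition state. The forecaster judged that the bond to O2 would be the shorter of the two. The forecaster concluded that the transition state would be central along the path.

Turning to the calculation, the level is ωB97M-V/def2-TZVP//B3LYP-D3(BJ)/def2-SVP in the gas phase, the energies are given in free energy (harmonic, 1 M) and a barrier is counted from the separated molecules, unless something else is named. The path has a single stage. Between the two sides of the step stands a reaction energy of -2.6 kcal/mol at ωB97M-V/def2-TZVP//B3LYP-D3(BJ)/def2-SVP in the gas phase, in free energy (harmonic, 1 M), between the separate, relaxed molecules of the two sides.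

Next comes the climb itself. The first figure for it is a barrier of 17.5 kcal/mol at B3LYP-D3(BJ)/def2-SVP in the gas phase, in electronic energy, above the separated molecules. Keeping the structures of the saddle point and of the minima on both sides as B3LYP-D3(BJ)/def2-SVP gave them, the barrier in free energy (harmonic, 1 M) above the separated molecules in the gas phase is 25.4 kcal/mol at B3LYP-D3(BJ)/def2-SVP, 36.9 kcal/mol at B3LYP/6-31G(d), 31.5 kcal/mol at M06-2X/6-31G(d), 33.7 kcal/mol at ωB97X-D/def2-TZVP and 34.0 kcal/mol at ωB97M-V/def2-TZVP. The blind forecast of 42.0 kcal/mol for the barrier in free energy (harmonic, 1 M) above the separated molecules at ωB97M-V/def2-TZVP//B3LYP-D3(BJ)/def2-SVP in the gas phase came out 8.0 kcal/mol too high.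

Now the geometry of the moving proton. The bond that H1 leaves opens with an O1-H1 distance of 0.97 Å at the reactant end of the path and passes through an O1-H1 distance of 1.18 Å at the transition state. The forecast of 1.30 Å for O1-H1 came out 0.12 Å too long. The new bond on O2 ends with an H1-O2 distance of 0.98 Å at the product end of the path and passes through an H1-O2 distance of 1.21 Å at the transition state. The forecast of 1.15 Å for H1-O2 came out 0.06 Å too short, which counts as a hit.

The hydrogen that crosses between the carbons comes next. Its old bond opens with an H8-C8 distance of 1.11 Å at the reactant end of the path and passes through an H8-C8 distance of 1.35 Å at the transition state. Its new bond passes through an H8-C3 distance of 1.34 Å and ends with an H8-C3 distance of 1.11 Å at the product end of the path.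

What does the saddle point ask of each partner? The electronic distortion energy of partner B at B3LYP-D3(BJ)/def2-SVP in the gas phase, 15.8 kcal/mol, is smaller than that of partner A, 47.5 kcal/mol. The two partners meet there with an electronic interaction energy of -45.7 kcal/mol between the two distorted partners at the transition state at B3LYP-D3(BJ)/def2-SVP in the gas phase.

The frontier orbitals of the pair are the next thing to read. The gap from the HOMO of partner B to the LUMO of partner A at B3LYP-D3(BJ)/def2-SVP, 8.5 eV, is larger than the gap from the HOMO of partner A to the LUMO of partner B at B3LYP-D3(BJ)/def2-SVP, 5.0 eV.

For the electron count at the saddle point, the charges are IAO charges and the bond orders are of Wiberg's kind, in the IAO basis, at B3LYP-D3(BJ)/def2-SVP. Partner A has given up 0.25 e of charge at the transition state, and partner B has taken up 0.25 e of charge at the transition state.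

How far have the bonds come? The bond order of H8-C8 at the transition state, 0.45, and that of O1-H1, 0.45, are about the same. The bond order of H8-C3 at the transition state, 0.46, and that of H1-O2, 0.42, are about the same. The two carbon-oxygen bonds stand with C8-O1 with a bond order of 1.31 at the transition state and C3-O2 with a bond order of 1.27. On average the four forming and breaking bonds stand at 51% of their change in bond order. At the transition state, H8-C3, H1-O2, H8-C8 and O1-H1 are about equally far along. The blind forecast that the transition state would be central holds: this is a central transition state.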